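`[CH3:7][OH:8].COC(=O)C[N:4]=[CH2:2]`

One methylene group separates the ester carbonyl carbon from the imine nitrogen N4 in one reactant, and a hydroxyl group sits on the single carbon C7 of the other: `[CH3:7][OH:8].COC(=O)C[N:4]=[CH2:2]>>[CH2:7]=[O:8].COC(=O)C[NH:4][CH3:2]`. The step drawn here, read from left to right, is an uncatalysed transfer of two hydrogens from an alcohol to an imine. The alcohol is methanol, `[CH3:7][OH:8]`: C7 bears three hydrogens, among them the named H7, and O8 bears H8. The imine, `COC(=O)C[N:4]=[CH2:2]`, ends in the methylene carbon C2, which bears two hydrogens and is double-bonded to N4. N4 carries no hydrogen as drawn; its other substituent is the methylene group that links it to the methyl ester group. The ester group therefore stands on neither reacting atom, and C2 and C7 carry no substituent beyond hydrogen and their partners N4 and O8. The two hydrogens that change places sit on adjacent atoms of methanol, C7 and O8, and they are received by the adjacent atoms of the imine, C2 and N4. On the carbon side, H7-C7 breaks and H7-C2 forms. On the side of the oxygen and the nitrogen, O8-H8 breaks and H8-N4 forms. Two bonds between heavy atoms change their order: C7-O8 rises to a double bond, and C2-N4 drops to a single bond. New on the right are formaldehyde, `[CH2:7]=[O:8]`, with its carbon-oxygen double bond, and the secondary amine `[CH3:2][NH:4]CC(=O)OC`, in which C2 is a methyl group and N4 bears the former H8. Electronic energies in the gas phase, barriers from the separated molecules; both levels on geometries from B3LYP-D3(BJ)/def2-SVP. +7.3 kcal/mol: by so much this step's barrier moves from B3LYP-D3(BJ)/def2-SVP, 15.2 kcal/mol, to B3LYP-D3(BJ)/def2-TZVP, 22.5 kcal/mol. Eight of ten of the 31 steps of its class computed alike show a move between +5.0 kcal/mol and +7.1 kcal/mol, with a median of +6.1 kcal/mol: this step lies over the upper end of that span. What to allow for on a next step of this class computed alike: 1.1 kcal/mol around the barrier at B3LYP-D3(BJ)/def2-SVP with the class's median added, as in eight of ten or more of these steps. On this step itself 15.2 kcal/mol with the median added gives 21.3 kcal/mol, 1.2 kcal/mol from the 22.5 kcal/mol at B3LYP-D3(BJ)/def2-TZVP: outside that allowance.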